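Let us start with what the forecaster could see, and what not. It had the two drawn structures, the list of bonds that change, the method and the question. It had no geometry, no energy and no charge from any calculation.

On the board we have `C[c:3]1[c:4](N)[cH:7][nH][c:8]1C` on the left and `C[C:3]1=[C:4](N)[CH:7]2N[C:8]12C` on the right. The reactant is a five-membered ring with one nitrogen. C7 and C8 are the two ring carbons bonded to that nitrogen. C8 carries a methyl group, C3 carries the other methyl group, and C4 carries the amino group. In the product C8-C7 forms across the ring, so the nitrogen, C7 and C8 make a three-membered ring. The carbons C3, C4, C7 and C8 make a four-membered ring that shares the new bond with it. In the drawing, C4-C7 drops to a single bond, C4-C3 rises to a double bond, and C8-C3 drops to a single bond. Nothing breaks.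

Now the forecast. The forecaster reasoned that the closure would give up the cyclic conjugation of the ring and the delocalisation of the nitrogen lone pair. It thought that two small rings would be a poor return for that loss. The forecaster judged this kind of closure to be thermally unfavourable for a cyclic conjugated system. The methyl groups and the amino group were expected to shift the cost only slightly either way. From all this the forecaster expected a very high barrier. It reasoned that the product would lie high above the reactant, so the transition state should look like the product. The forecaster pictured the new bond as well on its way there, and that is how it arrived at its value for the C8-C7 distance.

We turn to the geometry of the saddle point, and we take the new bond as our ruler. The optimised structure has a C8-C7 distance of 2.01 Å at the transition state, and it carries a single imaginary frequency of 506i cm-1. On that distance, the blind forecast of 2.05 Å for C8-C7 at the transition state came out 0.04 Å too long, which counts as a hit. For reference, the closed bicycle shows a C8-C7 distance of 1.48 Å at the product end of the path.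

Next we ask how the electrons are distributed at that point. A word on definitions: charges are IAO charges and bond orders are Wiberg bond orders in the IAO basis, at B3LYP-D3(BJ)/def2-SVP. The calculation finds a C8-C7 bond order of 0.49 at the transition state, and C8-C7 stands at 43% of its change in bond order. Around the four-membered ring we read a C4-C7 bond order of 0.99, a C4-C3 bond order of 1.57 and a C8-C3 bond order of 1.04. As for the course of the path, along the path the bonds change in one stage. The two carbons that join also differ in charge. C7 goes from a charge of -0.18 e on C7 at the reactant end of the path to a charge of -0.34 e on C7 at the transition state. C8 goes from a charge of 0.05 e on C8 at the reactant end of the path to a charge of 0.24 e on C8 at the transition state. Where does that place the saddle point along the path? The blind forecast that the transition state would be late does not hold: this is a central transition state.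

That leaves the energies, and we fix our convention once: unless something else is named, an energy here is an electronic energy at ωB97M-V/def2-TZVP on geometries from B3LYP-D3(BJ)/def2-SVP in the gas phase, and a barrier is counted from the minimum at the reactant end of the path. The bicycle sits above the pyrrole, with a reaction energy in electronic energy between the minima at the two ends of the path at ωB97M-V/def2-TZVP//B3LYP-D3(BJ)/def2-SVP in the gas phase that comes to 63.3 kcal/mol. For the climb we have three functionals on one set of geometries: the barrier in electronic energy above the minimum at the reactant end of the path in the gas phase, always with the saddle point and the minima on both sides as optimised at B3LYP-D3(BJ)/def2-SVP, comes to 96.6 kcal/mol at B3LYP-D3(BJ)/def2-SVP, 95.9 kcal/mol at M06-2X/def2-TZVP and 93.9 kcal/mol at ωB97M-V/def2-TZVP. Against the last of these values, the blind forecast of 76.0 kcal/mol for the barrier in electronic energy above the minimum at the reactant end of the path at ωB97M-V/def2-TZVP//B3LYP-D3(BJ)/def2-SVP in the gas phase came out 17.9 kcal/mol too low.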